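The forecaster had the drawings of the two molecules, the bonds that change, the level and the medium, and it could see no number from the calculation. The step as drawn is `[CH:2]#[N+:6][CH2-:7].C1CC1[CH:8]=[CH2:5]>>C1CC1[C@@H:8]1[CH2:7][N:6]=[CH:2][CH2:5]1`.

As drawn, from left to right, this step is a 1,3-dipolar cycloaddition of a nitrile ylide to an alkene.

Partner A is `[CH:2]#[N+:6][CH2-:7]`, which bears C2, N6 and C7, and partner B is `[CH2:5]=[CH:8]C1CC1`, which bears C5 and C8.

Reading the drawing is the easy part. In partner A a triple bond joins the carbon C2 to N6, N6 carries the formal positive charge, and the methylene carbon C7 carries the formal negative charge. In partner B the double bond runs between C5, a terminal methylene, and C8, which carries the cyclopropyl ring. Two bonds form, C2-C5 and C7-C8, while C2-N6 drops to a double bond and C5-C8 drops to a single bond. The product is a five-membered ring of four carbons and one nitrogen, and the cyclopropyl ring is drawn intact on both sides.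

The forecaster reasoned that C5 would be the exposed carbon of the alkene. It expected bond formation at C8 to lag because the cyclopropyl group would get in the way there. It expected C2-C5 to be clearly the shorter forming bond at the saddle point, and it expected C7-C8 to be still far from closed. The forecaster argued that a nitrile ylide would be a highly reactive partner for a simple alkene. It reasoned that turning two pi bonds into two sigma bonds would release a great deal of energy. The forecaster concluded that the saddle point should come early, with long forming bonds and both partners still close to their starting shapes. The barrier above the separated molecules should be low, and it should be raised slightly by the cyclopropyl group at C8.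

Now to the calculation. The path has a single stage, and the saddle point on it has a single imaginary frequency of 410i cm-1.

Start with the bond at the open end of the alkene. The path runs to a C2-C5 distance of 1.51 Å at the product end of the path. The optimised saddle point has a C2-C5 distance of 2.39 Å at the transition state. The forecast of 2.25 Å for C2-C5 proved 0.14 Å too short, which counts as a hit.

The bond at the ring-bearing carbon comes next. Here the path runs to a C7-C8 distance of 1.55 Å at the product end of the path, and the saddle point has a C7-C8 distance of 2.47 Å at the transition state. The forecast of 2.55 Å for C7-C8 proved 0.08 Å too long, which counts as a hit.

Set side by side, C2-C5 at the transition state, 2.39 Å, is shorter than C7-C8, 2.47 Å. On the motion across the saddle point, C2-C5 makes up 52% of the stretching of the two forming bonds in the imaginary mode, and C7-C8 makes up 48% of the stretching of the two forming bonds in the imaginary mode.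

Lengths are one measure, and bond orders are another. By bond order is meant the Wiberg bond order in the IAO basis, by charge the IAO charge, at B3LYP-D3(BJ)/def2-SVP. How far have the two new bonds come? The structure carries a C2-C5 bond order of 0.27 at the transition state and a C7-C8 bond order of 0.25. Of the bonds already present in the partners, the calculation has a C5-C8 bond order of 1.66 and an N6-C7 bond order of 1.45. The two forming bonds have made 26% of their change in bond order on average, and C2-C5 and C7-C8 are about equally far along at the transition state. The blind forecast that the transition state would be early holds: the saddle point is early.

On charge, partner A has given up 0.07 e of charge at the transition state, and partner B has taken up 0.07 e of charge at the transition state. The frontier orbitals come next. Partner A has the HOMO of partner A at -5.8 eV at B3LYP-D3(BJ)/def2-SVP and the LUMO of partner A at -0.5 eV at B3LYP-D3(BJ)/def2-SVP. Partner B has the HOMO of partner B at -6.6 eV at B3LYP-D3(BJ)/def2-SVP and the LUMO of partner B at 0.4 eV at B3LYP-D3(BJ)/def2-SVP. The gap from the HOMO of partner A to the LUMO of partner B at B3LYP-D3(BJ)/def2-SVP, 6.1 eV, and the gap from the HOMO of partner B to the LUMO of partner A at B3LYP-D3(BJ)/def2-SVP, 6.1 eV, are about the same.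

That leaves the energy, which is what a chemist planning this ring wants to know. Here the level is ωB97M-V/def2-TZVP//B3LYP-D3(BJ)/def2-SVP in the gas phase, energies are told in electronic energy and a barrier is measured from the separated molecules, save where something else is named. Over the whole step the calculation has a -75.7 kcal/mol reaction energy at ωB97M-V/def2-TZVP//B3LYP-D3(BJ)/def2-SVP in the gas phase, in electronic energy, between the separate, relaxed molecules of the two sides.

What does it cost to reach the saddle point? Bending the partners into their saddle-point shapes takes energy, and the electronic distortion energy of partner B at B3LYP-D3(BJ)/def2-SVP in the gas phase, 4.7 kcal/mol, is smaller than that of partner A, 11.9 kcal/mol. Once the two bent partners meet, the calculation has an electronic interaction energy of -10.4 kcal/mol between the two distorted partners at the transition state at B3LYP-D3(BJ)/def2-SVP in the gas phase. The 11.9 kcal/mol of electronic energy to distort partner A, the 4.7 kcal/mol of electronic energy to distort partner B and the electronic interaction energy of -10.4 kcal/mol between them add up to the barrier of 6.2 kcal/mol in electronic energy above the separated molecules at B3LYP-D3(BJ)/def2-SVP in the gas phase.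

How high is the climb in the end? The computed answer is a barrier of 8.8 kcal/mol at ωB97M-V/def2-TZVP//B3LYP-D3(BJ)/def2-SVP in the gas phase, in electronic energy, above the separated molecules. The blind forecast of 7.0 kcal/mol for the barrier in electronic energy above the separated molecules at ωB97M-V/def2-TZVP//B3LYP-D3(BJ)/def2-SVP in the gas phase proved 1.8 kcal/mol too low, which counts as a hit.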